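`FC(F)(F)[C:2]([CH:6]=[C:10]=[O:3])=[O:1].C[C:4](CC(F)(F)F)=[O:5]>>C[C@:4]1(CC(F)(F)F)[O:1][C:2](C(F)(F)F)=[CH:6][C:10](=[O:3])[O:5]1`

`FC(F)(F)[C:2]([CH:6]=[C:10]=[O:3])=[O:1].C[C:4](CC(F)F)=[O:5]>>C[C@:4]1(CC(F)F)[O:1][C:2](C(F)(F)F)=[CH:6][C:10](=[O:3])[O:5]1`

The two reactions shown share their class: either one, taken from left to right as drawn, is a [4+2] cycloaddition of an alpha-oxoketene with a carbonyl compound to a 1,3-dioxin-4-one.

Only the ketone differs: the trifluoromethyl member has a trifluoromethyl group at the end of its side chain, and the difluoromethyl member has a difluoromethyl group there, with one fluorine replaced by hydrogen. On the left-hand side of each reaction stand two molecules. One is the alpha-oxoketene, shared by both members: C2 is a carbonyl carbon with its oxygen O1 and a trifluoromethyl group of its own, and it is joined to C6, which carries one hydrogen and is double-bonded to the ketene carbon C10, itself double-bonded to O3. The other is the ketone, with carbonyl carbon C4 and oxygen O5; C4 carries a methyl group and a methylene group, and the changed group hangs on that methylene. On the right-hand side stands one molecule, with a six-membered ring of O1, C2, C6, C10, O5 and C4. Two bonds form: O1-C4 and C10-O5. C4-O5 drops to a single bond. O1-C2 drops to a single bond. C6-C10 drops to a single bond. C2-C6 rises to a double bond. No atom loses a bonded neighbour. On both sides the changed group stands on the methylene, so it is neither on an atom whose bonds change nor next to one: the methylene lies between it and C4, on the left a carbonyl carbon, on the right the ring carbon between O1 and O5.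

The structures of reactants and products were optimised once, at B3LYP-D3(BJ)/def2-SVP, and both levels use them; the reaction energies compared are electronic ones, for the gas phase; which member has the lower, that is the more negative, reaction energy is said only for differences above 1.0 kcal/mol; either member's reaction energy is a difference between the separate, relaxed molecules of the two sides: right-hand side less left-hand side. The trifluoromethyl member's reaction energy at B3LYP-D3(BJ)/def2-SVP amounts to -29.2 kcal/mol, the difluoromethyl member's to -30.3 kcal/mol; the difference comes to 1.1 kcal/mol, and the lower value belongs to the difluoromethyl member. The reaction energies at ωB97M-V/def2-TZVP are -27.2 kcal/mol (the trifluoromethyl member) and -28.2 kcal/mol (the difluoromethyl member); neither is named as the lower, since 1.0 kcal/mol is too close to call. Subtracting the trifluoromethyl member's reaction energy from the difluoromethyl member's gives the energy of a formal exchange: the difluoromethyl member's reaction forwards, the trifluoromethyl member's backwards. As the level changes, the trifluoromethyl member's reaction energy shifts by +2.0 kcal/mol, the difluoromethyl member's by +2.1 kcal/mol; the difference was -1.1 kcal/mol and becomes -1.0 kcal/mol: a change of 0.1 kcal/mol. For this class the count runs over 824 pairs, which draw on 468 reactions: signs aside, the median is 1.3 kcal/mol for a reaction energy's shift and 0.6 kcal/mol for a difference's change, and 1.4 kcal/mol bounds the change in eight pairs out of ten; for the 551 pairs that can be ranked at B3LYP-D3(BJ)/def2-SVP, the ranking at ωB97M-V/def2-TZVP is the same in 472, reversed in 1 and too close to call in 78; this pair is part of that count. In the case of one more pair from this class, carry the difference at B3LYP-D3(BJ)/def2-SVP over unchanged; eight times out of ten the difference at ωB97M-V/def2-TZVP lies within 1.4 kcal/mol of that; in 472 of the 551 ranked pairs the lower member stays the same; single reaction energies are shifted at least twice as much, 1.3 kcal/mol against 0.6 kcal/mol in the median; the counts compare one setting with the other and give no verdict on either level. In this pair the difference changes by 0.1 kcal/mol, within the rule's 1.4 kcal/mol; the difluoromethyl member lies lower at B3LYP-D3(BJ)/def2-SVP, while at ωB97M-V/def2-TZVP no lower member can be named.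

How often such an estimate holds was counted on some computed cases of the class; for further cases it may hold less often.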